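`CCC/[C:8](=[N:7]\C)[O:2][c:4]1ccccc1`

Which bonds have to be made and broken among C4, N7 and O2? Take the step as drawn: `CCC/[C:8](=[N:7]\C)[O:2][c:4]1ccccc1>>CCC[C:8]([N:7](C)[c:4]1ccccc1)=[O:2]`. The step drawn here, read from left to right, is a Chapman rearrangement. What do you have on the left? An imidate, in which C8 carries a propyl chain, a double bond to N7 and a single bond to O2. N7 bears a methyl group, and O2 is joined to C4, the phenyl ring carbon that holds the oxygen. What stands on the right? An amide, with O2 as the carbonyl oxygen on C8, and with N7 bonded to three carbons: C8, C4 and the methyl carbon. Now you can answer the opening question. What is new on the product side? C4-N7 forms, between the ring carbon and the nitrogen that carries the methyl group. What is gone? C4-O2 breaks, and C4 passes from O2 to N7. And what of the two bonds at C8? O2-C8 rises to a double bond, and C8-N7 drops to a single bond. The geometries come from B3LYP-D3(BJ)/def2-SVP and stay the same at both levels; each reaction energy is taken between the reactant and the product, each at its lowest located minimum; the energies are electronic, in the gas phase. At B3LYP-D3(BJ)/def2-SVP this step's reaction energy is -21.9 kcal/mol; at ωB97M-V/def2-TZVP it is -20.6 kcal/mol: a shift of +1.3 kcal/mol. Within the class, over 151 counted steps, the median shift is +1.2 kcal/mol, with eight of ten between 0.0 kcal/mol and +2.1 kcal/mol; this step is among those counted and lies inside that span. As to a further step of the class, its reaction energy at B3LYP-D3(BJ)/def2-SVP plus 1.2 kcal/mol stands for the one at ωB97M-V/def2-TZVP, usually to within 1.2 kcal/mol (how far the span above reaches from its median); the margin is on the shift between the two levels alone, not on how accurate either level is. Applied to this step, the rule turns -21.9 kcal/mol into -20.7 kcal/mol (plus 1.2 kcal/mol), against -20.6 kcal/mol at ωB97M-V/def2-TZVP; 0.1 kcal/mol apart, inside the margin.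

How often such an estimate holds was counted on some computed cases of the class; for further cases it may hold less often.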